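`C[CH:7]=[N+:5]=[N-:3].COC[C:4]1=[CH:6]CCC1`

Two bonds have to be made, C7-C4 and N3-C6, in this step: `C[CH:7]=[N+:5]=[N-:3].COC[C:4]1=[CH:6]CCC1>>COC[C@:4]12CCC[C@H:6]1[N:3]=[N:5][C@@H:7]2C`. No bond is drawn as breaking. C7-N5 drops to a single bond. C4-C6 drops to a single bond.

I read the partners now. C7 carries a methyl group and a hydrogen and is double-bonded to N5, which bears the formal plus charge. N3, at the end of the chain, bears the formal minus charge. In the other molecule C4 and C6 are the two alkene carbons of a ring of five carbons. C4 carries the methoxymethyl group, and C6 carries a hydrogen. The new ring in the product runs through C4, C6, N3, N5 and C7, and it shares C4-C6 with the old ring. The step drawn here, read from left to right, is a 1,3-dipolar cycloaddition of a diazo compound to an alkene. At the saddle point the reacting atoms form a ring of five atoms.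

I fix the method next. The saddle point and the minima on both sides were optimised at B3LYP-D3(BJ)/def2-SVP, and I call that the geometry's own level. Every other level here is a single point on those geometries. How high is the barrier? What does going to each other level do to it? And what is the reaction energy at each level? What follows is electronic energy at B3LYP-D3(BJ)/def2-SVP in the gas phase, with each barrier counted from the separated molecules, wherever nothing else is named.

I begin where only the basis set changes. From B3LYP-D3(BJ)/def2-SVP to B3LYP-D3(BJ)/def2-TZVP//B3LYP-D3(BJ)/def2-SVP the barrier, counted from the separated molecules, rises by 3.2 kcal/mol; both barriers are in electronic energy in the gas phase. Now I change functional and basis set at once. From B3LYP-D3(BJ)/def2-SVP to M06-2X/6-31G(d)//B3LYP-D3(BJ)/def2-SVP the barrier, counted from the separated molecules, rises by 1.5 kcal/mol; both barriers are in electronic energy in the gas phase. Another functional comes next, with another basis set. From B3LYP-D3(BJ)/def2-SVP to ωB97M-V/def2-TZVP//B3LYP-D3(BJ)/def2-SVP the barrier, counted from the separated molecules, rises by 4.0 kcal/mol; both barriers are in electronic energy in the gas phase. Two levels remain, one functional with two basis sets. From B3LYP-D3(BJ)/def2-SVP to ωB97X-D/6-311+G(d,p)//B3LYP-D3(BJ)/def2-SVP the barrier, counted from the separated molecules, rises by 3.4 kcal/mol; both barriers are in electronic energy in the gas phase. Then I switch the basis set alone. From B3LYP-D3(BJ)/def2-SVP to ωB97X-D/def2-TZVP//B3LYP-D3(BJ)/def2-SVP the barrier, counted from the separated molecules, rises by 6.0 kcal/mol; both barriers are in electronic energy in the gas phase.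

Now the barriers themselves, in that same order of levels. Keeping the structures of the saddle point and of the minima on both sides as B3LYP-D3(BJ)/def2-SVP gave them, the barrier in electronic energy above the separated molecules in the gas phase is 11.5 kcal/mol at B3LYP-D3(BJ)/def2-SVP, 14.7 kcal/mol at B3LYP-D3(BJ)/def2-TZVP, 13.0 kcal/mol at M06-2X/6-31G(d), 15.5 kcal/mol at ωB97M-V/def2-TZVP, 14.9 kcal/mol at ωB97X-D/6-311+G(d,p) and 17.5 kcal/mol at ωB97X-D/def2-TZVP.

The reaction energy is the remaining question, and I keep the order. I start from a reaction energy of -36.7 kcal/mol at B3LYP-D3(BJ)/def2-SVP in the gas phase, in electronic energy, between the separate, relaxed molecules of the two sides. The change of basis set brings a reaction energy of -31.6 kcal/mol at B3LYP-D3(BJ)/def2-TZVP//B3LYP-D3(BJ)/def2-SVP in the gas phase, in electronic energy, between the separate, relaxed molecules of the two sides. With the next functional comes a reaction energy of -45.5 kcal/mol at M06-2X/6-31G(d)//B3LYP-D3(BJ)/def2-SVP in the gas phase, in electronic energy, between the separate, relaxed molecules of the two sides. Then comes a reaction energy of -42.7 kcal/mol at ωB97M-V/def2-TZVP//B3LYP-D3(BJ)/def2-SVP in the gas phase, in electronic energy, between the separate, relaxed molecules of the two sides. I write down a reaction energy of -42.5 kcal/mol at ωB97X-D/6-311+G(d,p)//B3LYP-D3(BJ)/def2-SVP in the gas phase, in electronic energy, between the separate, relaxed molecules of the two sides. The final entry is a reaction energy of -39.4 kcal/mol at ωB97X-D/def2-TZVP//B3LYP-D3(BJ)/def2-SVP in the gas phase, in electronic energy, between the separate, relaxed molecules of the two sides.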